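The forecaster thought at once of a small ring that should want to open. What stands on the page is `OC1C[N:2]2[O:8][CH:3]2N1`, a ring of three atoms, N2, O8 and C3, fused to a five-membered ring through the edge C3-N2. In the product `O[C@H]1C[N-:2][O:8][CH:3]=[NH+]1` that shared edge is gone. C3-N2 breaks, and the two small rings become one six-membered ring that holds O8 and both nitrogens. As drawn, N2 ends with a negative formal charge, and the other ring nitrogen, now doubly bonded to C3, carries the positive one. The hydroxyl group keeps its place on its carbon throughout.

The forecaster reasoned that the electron pair of the breaking bond would stay on N2. It reasoned that the neighbouring ring nitrogen would push its lone pair toward C3 to make up for the departing pair. Opening the small ring was expected to give some energy back, but the forecaster judged that separating charge with no medium around the molecule should cost more than the opening repays. The product was therefore expected to lie above the reactant, and the saddle point was expected to come past the midpoint of the path. The breaking bond should then be stretched beyond a normal single bond at that point. For the barrier, the forecaster argued that the help from the lone pair should keep it away from the extreme, while the charge separation should keep it from being small.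

Now to what the calculation has for the geometry. The optimised reactant shows C3-N2 measuring 1.45 Å at the reactant end of the path. The saddle point, whose reacting atoms form a ring of three atoms, has a single imaginary frequency of 314i cm-1 and C3-N2 measuring 2.21 Å at the transition state. On that distance, the forecast of 2.05 Å for C3-N2 came out 0.16 Å too short.

How much bonding is left across that gap? A word on definitions comes in here: the charges are IAO charges and the bond orders are of Wiberg's kind, in the IAO basis, at B3LYP-D3(BJ)/def2-SVP. The computed saddle point carries a bond order of 0.18 for C3-N2 at the transition state and, next to it, a bond order of 1.36 for C3-O8. By that count, C3-N2 has covered 100% of the way to its product bond order. The charge on the nitrogen goes from -0.15 e on N2 at the reactant end of the path to -0.37 e on N2 at the transition state. The carbon has 0.27 e on C3 at the reactant end of the path and 0.31 e on C3 at the transition state. As for the course of the path, along the path the bonds change in one stage. Where the saddle point sits along it is the next question: the blind forecast that the transition state would be late holds: this is a late transition state.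

That leaves the energies, and their convention needs stating once: energies are given in electronic energy at ωB97M-V/def2-TZVP//B3LYP-D3(BJ)/def2-SVP in the gas phase, unless something else is named, and a barrier is counted from the minimum at the reactant end of the path. Between the bicyclic reactant and the opened ring the calculation finds a 20.4 kcal/mol reaction energy in electronic energy between the minima at the two ends of the path at ωB97M-V/def2-TZVP//B3LYP-D3(BJ)/def2-SVP in the gas phase. The climb to the saddle point comes out as a barrier in electronic energy above the minimum at the reactant end of the path at ωB97M-V/def2-TZVP//B3LYP-D3(BJ)/def2-SVP in the gas phase that comes to 38.5 kcal/mol. The blind forecast of 27.0 kcal/mol for the barrier in electronic energy above the minimum at the reactant end of the path at ωB97M-V/def2-TZVP//B3LYP-D3(BJ)/def2-SVP in the gas phase came out 11.5 kcal/mol too low.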